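`CC[S@@:1]([CH2:9][CH3:5])=[N:3]C(=O)C(F)F`

I start with the sulfur. S1 carries two ethyl groups and a double bond to N3. N3 carries a difluoroacetyl group. In one ethyl group, C9 sits on S1 and C5 is the next carbon, with H5 on it. The step as drawn runs `CC[S@@:1]([CH2:9][CH3:5])=[N:3]C(=O)C(F)F>>[CH2:5]=[CH2:9].CC[S:1][NH:3]C(=O)C(F)F`. I read off the changes. H5-C5 breaks, H5-N3 forms, C9-S1 breaks, S1-N3 drops to a single bond, and C5-C9 rises to a double bond. The two ends of that bond leave as ethylene. The second ethyl group stays on sulfur.

The step drawn here, read from left to right, is a syn elimination of a sulfilimine over five centres, the nitrogen taking the beta hydrogen, giving an alkene and a sulfenamide.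

What should it cost? The forecaster reasoned that the transfer of H5 and the carbon-sulfur cleavage would run together in one motion. It argued that the acyl group would make N3 a weaker base and raise the barrier somewhat. Only primary hydrogens on C5 should give no extra help from the carbon side. The forecaster thought that the acyl group would also stabilise the sulfenamide. Losing the ylide stabilisation should leave the electronic energy mildly uphill. The forecaster expected a slightly positive reaction energy.

I fix my convention now. Unless something else is named, barriers are counted from the reactant at its lowest located minimum and given in electronic energy, in the gas phase, at ωB97M-V/def2-TZVP//B3LYP-D3(BJ)/def2-SVP.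

I begin with the bare electronic energy. The saddle point stands at a barrier of 35.2 kcal/mol in electronic energy above the reactant at its lowest located minimum at ωB97M-V/def2-TZVP//B3LYP-D3(BJ)/def2-SVP in the gas phase. The blind forecast of 29.0 kcal/mol for the barrier in electronic energy above the reactant at its lowest located minimum at ωB97M-V/def2-TZVP//B3LYP-D3(BJ)/def2-SVP in the gas phase came out 6.2 kcal/mol too low.

I go on to the next kind of energy. Zero-point energy brings a barrier of 31.3 kcal/mol in electronic energy with zero-point energy above the reactant at its lowest located minimum at ωB97M-V/def2-TZVP//B3LYP-D3(BJ)/def2-SVP in the gas phase. Enthalpy brings a barrier of 31.2 kcal/mol in enthalpy above the reactant at its lowest located minimum at ωB97M-V/def2-TZVP//B3LYP-D3(BJ)/def2-SVP in the gas phase. Free energy brings a barrier of 31.8 kcal/mol in free energy (harmonic, 1 atm) above the reactant at its lowest located minimum at ωB97M-V/def2-TZVP//B3LYP-D3(BJ)/def2-SVP in the gas phase. Grimme's treatment of the low modes brings a barrier of 31.7 kcal/mol in free energy (low modes after Grimme, 1 atm) above the reactant at its lowest located minimum at ωB97M-V/def2-TZVP//B3LYP-D3(BJ)/def2-SVP in the gas phase.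

Now the standard state. The standard state of a free energy names the concentration or pressure at which every species is counted. With the molar standard state I write a barrier of 31.8 kcal/mol in free energy (harmonic, 1 M) above the reactant at its lowest located minimum at ωB97M-V/def2-TZVP//B3LYP-D3(BJ)/def2-SVP in the gas phase. With Grimme's low modes as well, I write a barrier of 31.7 kcal/mol in free energy (low modes after Grimme, 1 M) above the reactant at its lowest located minimum at ωB97M-V/def2-TZVP//B3LYP-D3(BJ)/def2-SVP in the gas phase.

Where does the count begin? So far it has begun at the reactant in its lowest minimum. The path has a starting point of its own. Counted from there, the step has a barrier of 34.1 kcal/mol in electronic energy above the minimum at the reactant end of the path at ωB97M-V/def2-TZVP//B3LYP-D3(BJ)/def2-SVP in the gas phase.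

I turn to where the step leads. The path has a reaction energy of -0.8 kcal/mol in electronic energy between the minima at the two ends of the path at ωB97M-V/def2-TZVP//B3LYP-D3(BJ)/def2-SVP in the gas phase. The smaller basis has a reaction energy of -7.4 kcal/mol in electronic energy between the minima at the two ends of the path at B3LYP-D3(BJ)/def2-SVP in the gas phase. The separated products have a reaction energy of 4.0 kcal/mol in electronic energy between the separate, relaxed molecules of the two sides at ωB97M-V/def2-TZVP//B3LYP-D3(BJ)/def2-SVP in the gas phase. The blind forecast of 4.0 kcal/mol for the reaction energy in electronic energy between the separate, relaxed molecules of the two sides at ωB97M-V/def2-TZVP//B3LYP-D3(BJ)/def2-SVP in the gas phase came out exactly right, which counts as a hit.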